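`[CH2:6]=[S+:2][O-:1].C[C:5](C)=[CH:7]C=O`

Five atoms make the ring in which the bonds change: O1, S2, C6, C7 and C5. What has to be known about that ring before anything can be said of it? Its atoms, to begin with, and the way they are joined. The formyl member is drawn as `[CH2:6]=[S+:2][O-:1].C[C:5](C)=[CH:7]C=O>>C[C:5]1(C)[O:1][S:2][CH2:6][C@@H:7]1C=O`, and the 3-pyridyl member as `[CH2:6]=[S+:2][O-:1].C[C:5](C)=[CH:7]c1cccnc1>>C[C:5]1(C)[O:1][S:2][CH2:6][C@@H:7]1c1cccnc1`. One partner, `C=[S+][O-]`, is common to both. The other is `CC(C)=CC=O` in one member and `CC(C)=Cc1cccnc1` in the other.

Two bonds form, C6-C7 and O1-C5, while C6-S2 and C7-C5 each drop to a single bond. The one change is the group on C7, formyl or 3-pyridyl. That group stands directly on a reacting atom: C7 gains the bond to C6. Its neighbour C5 takes the bond to O1.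

Three things stay open. What does the exchange of this group do to the barrier? Does it touch C6-C7, the bond at the carbon that carries the group? Does it reach O1-C5, one atom along?

A barrier needs its terms stated, and here barriers are counted from the separated molecules; unless something else is named they are given in electronic energy, in the gas phase, at ωB97M-V/def2-TZVP//B3LYP-D3(BJ)/def2-SVP. Set side by side, from the formyl member to the 3-pyridyl member the barrier in electronic energy above the separated molecules at ωB97M-V/def2-TZVP//B3LYP-D3(BJ)/def2-SVP in the gas phase goes up by 1.8 kcal/mol, from 16.4 kcal/mol to 18.2 kcal/mol.

An energy difference names no bond. Each bond has to be looked at by itself, and that takes a measure of how far it has come. For this text, bond orders are Wiberg bond orders in the IAO basis, at B3LYP-D3(BJ)/def2-SVP.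

Now the bond at the carbon that carries the group: how far has C6-C7 come in each transition state? The calculation finds that the share of its change in bond order that C6-C7 has made at the transition state of the formyl member, 33%, is smaller than that at the transition state of the 3-pyridyl member, 39%. And the bond one atom along? Here the share of its change in bond order that O1-C5 has made at the transition state of the formyl member, 35%, is larger than that at the transition state of the 3-pyridyl member, 28%. Within one member the two can be set against each other: at the transition state of the formyl member, O1-C5 and C6-C7 are about equally far along.

Two separate shares still leave the overall progress open. What of the mean? Computed, the mean share of their change in bond order that the two forming bonds have made at the transition state of the formyl member, 34%, and that at the transition state of the 3-pyridyl member, 34%, are about the same. How evenly do the two bonds change? On that measure, the synchronicity at the transition state of the formyl member, 0.97, is larger than that at the transition state of the 3-pyridyl member, 0.84. And where on the path do these structures stand? In the calculation, the transition state is early in both members.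

A sceptic also asks where the step ends. For the product side, the reaction energy in electronic energy between the separate, relaxed molecules of the two sides at ωB97M-V/def2-TZVP//B3LYP-D3(BJ)/def2-SVP in the gas phase for the formyl member, -35.5 kcal/mol, is higher than that for the 3-pyridyl member, -38.5 kcal/mol.

And the barriers at the level of the geometries? Set beside the figures above, the barrier in electronic energy above the separated molecules at B3LYP-D3(BJ)/def2-SVP in the gas phase for the formyl member, 6.4 kcal/mol, and that for the 3-pyridyl member, 7.4 kcal/mol, are about the same.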